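Take the reaction as drawn and read off the groups at the reacting atoms: `C[Si](C)(C)C/[N:3]=[CH:1]/[CH:2]=[CH:7]\[O:5][C:8](C)=O>>C[Si](C)(C)C[N:3]([C:8](C)=O)/[CH:1]=[CH:2]\[CH:7]=[O:5]`. The step drawn here, read from left to right, is a 1,5-shift of an acyl group from oxygen to nitrogen.

Where does that acyl group start out? On O5: C8 carries a methyl group and a carbonyl oxygen of its own, and O5 joins it to C7. Now walk along the chain from O5, and you will see how it is built. C7 bears one hydrogen and is joined to O5 by a single bond. C7 and C2 share a carbon-carbon double bond, drawn with O5 and C1 on the same side. C2 also bears one hydrogen and is linked by a single bond to C1. C1, again with one hydrogen, is joined by a double bond to N3. And what sits on N3? A trimethylsilylmethyl group: a methylene carbon bearing a silicon atom with three methyl groups. N3 carries no hydrogen and no acyl group in the reactant. Count the chain and you have five atoms: O5, C7, C2, C1 and N3.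

What has to change? The bond N3-C8 forms and the bond O5-C8 breaks. The four bonds of the chain change order as well. C1-C2 rises to a double bond, and C7-O5 rises to a double bond. N3-C1 drops to a single bond, and C2-C7 drops to a single bond.

What is new in the product? N3 now bears the acetyl group beside the trimethylsilylmethyl group and C1, and C7 is an aldehyde carbon with O5 as its carbonyl oxygen. The new double bond C1-C2 is drawn with N3 and C7 on the same side.

On geometries from B3LYP-D3(BJ)/def2-SVP throughout: electronic energies in the gas phase, with barriers from the reactant at its lowest located minimum. At B3LYP-D3(BJ)/def2-SVP this step's barrier is 7.9 kcal/mol, at ωB97M-V/def2-TZVP 10.1 kcal/mol: a move by +2.2 kcal/mol. Among the 64 steps of its class computed alike the median move is +2.3 kcal/mol; between +1.1 kcal/mol and +3.1 kcal/mol lie eight of ten: this step lies inside that span. What to allow for on a next step of this class computed alike: 1.2 kcal/mol around the barrier at B3LYP-D3(BJ)/def2-SVP with the class's median added, as in eight of ten or more of these steps. Held against this step: the sum, 10.2 kcal/mol, lies 0.1 kcal/mol from the barrier at ωB97M-V/def2-TZVP, 10.1 kcal/mol: inside the allowance.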